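The forecaster could see the structures, the bonds that change, the level and the medium. It could see no number of the calculation: no length, no energy, no charge.

The step as drawn is `CC(=O)/[CH:9]=[N+:1](\C)[CH2-:6].C/[CH:2]=[CH:7]/C=O>>CC(=O)[C@@H:9]1[N:1](C)[CH2:6][C@H:7](C=O)[C@H:2]1C`.

As drawn, from left to right, this step is a 1,3-dipolar cycloaddition of an azomethine ylide to an alkene.

Partner A is `[CH2-:6]/[N+:1](C)=[CH:9]/C(C)=O`, which bears N1, C6 and C9, and partner B is `C/[CH:2]=[CH:7]/C=O`, which bears C2 and C7.

What can be read off the drawing? N1 carries a methyl group and a formal positive charge. C6 is a bare methylene end with a formal negative charge, and C9 carries the acetyl group. In the other molecule, C2 carries a methyl group and C7 carries the formyl group. Two bonds form, C9-C2 and C6-C7, and the product has a ring of five atoms.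

What was the forecaster to make of these two ends? The forecaster took C6 for the most nucleophilic end of the dipole, probably wrongly, since in an acyl-stabilised azomethine ylide that end is usually the enolate-like carbon, here C9. It expected C6 and C7 to come together readily. It reasoned that C6-C7 should be the shorter forming bond at the transition state. On the same probably mistaken view, the forecaster argued that the acetyl group on C9 would withdraw density and leave that end less nucleophilic. It also reasoned that two substituted carbons should be slow to approach each other. It expected C9-C2 to be the longer forming bond.

What of the height of the pass and the place of the transition state on the path? From its view of the dipole's ends, the forecaster judged the pairing of C9 with the electrophilic C2 to be mismatched, though this pairing is probably the matched one. It expected this supposed mismatch and the methyl group on C2 to raise the barrier. The forecaster concluded that the ring would still be open at the transition state and that this transition state would be early.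

Now the calculation, and the form of its path. The path runs in one stage, through an endo transition state with a single imaginary frequency of 296i cm-1. The motion along that mode is shared out: C9-C2 makes up 57% of the stretching of the two forming bonds in the imaginary mode, and C6-C7 makes up 43% of the stretching of the two forming bonds in the imaginary mode.

How long are the new bonds at the saddle point? The optimised structure has C9-C2 measuring 2.22 Å at the transition state. The forecast of 2.52 Å for C9-C2 proved 0.30 Å too long.

The other new bond comes next. The same structure has C6-C7 measuring 2.42 Å. The forecast of 2.18 Å for C6-C7 proved 0.24 Å too short. At the other end of the path the ring stands closed, with C9-C2 measuring 1.57 Å at the product end of the path and C6-C7 measuring 1.56 Å.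

How much of each new bond exists at the saddle point? Charges are IAO charges and bond orders are Wiberg bond orders in the IAO basis, at B3LYP-D3(BJ)/def2-SVP. The structure shows a bond order of 0.38 for C9-C2 at the transition state and a bond order of 0.24 for C6-C7. Bonds of the partners themselves also enter, with a bond order of 1.44 for C2-C7 and a bond order of 1.43 for C6-N1. C9-C2 stands at 36% of its change in bond order, and C6-C7 stands at 23% of its change in bond order. For the pair of new bonds, the calculation finds a synchronicity of 0.79 at the transition state. On average the two forming bonds stand at 30% of their change in bond order at the transition state. The blind forecast that the transition state would be early holds: this is an early transition state.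

The remaining questions concern energies. Here the level is ωB97M-V/def2-TZVP//B3LYP-D3(BJ)/def2-SVP in the gas phase, energies are told in free energy (low modes after Grimme, 1 M) and a barrier is measured from the complex of the two partners, save where something else is named.

Which way does charge pass between the partners? The frontier levels include the HOMO of partner A at -5.2 eV at B3LYP-D3(BJ)/def2-SVP and the LUMO of partner B at -1.8 eV at B3LYP-D3(BJ)/def2-SVP. The gap from the HOMO of partner A to the LUMO of partner B at B3LYP-D3(BJ)/def2-SVP, 3.4 eV, is smaller than the gap from the HOMO of partner B to the LUMO of partner A at B3LYP-D3(BJ)/def2-SVP, 5.5 eV. At the saddle point, partner A has given up 0.22 e of charge at the transition state, and partner B has taken up 0.22 e of charge at the transition state.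

What does it cost to bring each partner into its shape at the saddle point? The electronic distortion energy of partner A at B3LYP-D3(BJ)/def2-SVP in the gas phase, 9.6 kcal/mol, and that of partner B, 10.3 kcal/mol, are about the same. Once distorted, the two meet with an electronic interaction energy of -24.5 kcal/mol between the two distorted partners at the transition state at B3LYP-D3(BJ)/def2-SVP in the gas phase.

How does the step end? The closing of the ring comes with a reaction energy of -38.5 kcal/mol at ωB97M-V/def2-TZVP//B3LYP-D3(BJ)/def2-SVP in the gas phase, in free energy (low modes after Grimme, 1 M), between the minima at the two ends of the path.

That leaves the height of the pass. In the calculation, the step has a 6.9 kcal/mol barrier at ωB97M-V/def2-TZVP//B3LYP-D3(BJ)/def2-SVP in the gas phase, in free energy (low modes after Grimme, 1 M), above the complex of the two partners. The blind forecast of 17.5 kcal/mol for the barrier in free energy (low modes after Grimme, 1 M) above the complex of the two partners at ωB97M-V/def2-TZVP//B3LYP-D3(BJ)/def2-SVP in the gas phase proved 10.6 kcal/mol too high.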